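I start with what is drawn. One partner is `CC(=O)/[CH:8]=[N+:6](/C)[O-:4]`. C8 carries an acetyl group and one hydrogen. N6 carries a methyl group and O4. N6 has the formal plus charge and O4 the formal minus charge. The other partner is `CC(=O)N[C:1](C)=[CH2:3]`. C1 carries a methyl group and the nitrogen of an acetylamino group. C3 is a methylene end with nothing else on it. The drawn product is `CC(=O)N[C@:1]1(C)[O:4][N:6](C)[C@@H:8](C(C)=O)[CH2:3]1`.

The step drawn here, read from left to right, is a 1,3-dipolar cycloaddition of a nitrone to an alkene.

Now I trace the atoms. C8 ends up bonded to C3. O4 ends up bonded to C1. So two bonds form, C8-C3 and O4-C1. I read the ring off the product: O4, N6, C8, C3 and C1, five atoms. C8-N6 drops to a single bond. C3-C1 drops to a single bond. The formal charges on N6 and O4 are gone in the product. The acetyl group on C8 and the acetylamino group on C1 take no part in the drawn bond changes. That settles the drawing.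

The transition state in the calculation is exo, with the methyl group on the alkene as reference group, and s-trans at the carbonyl group on C8. Its reacting atoms form a ring of five atoms.

My job now is to follow these atoms along the path. I fix my terms. The level is B3LYP-D3(BJ)/def2-SVP in the gas phase, the energies are given in electronic energy and a barrier is counted from the complex of the two partners, unless something else is named. Bond orders are Wiberg bond orders in the IAO basis and charges are IAO charges.

I look at C8 and C3, then at O4 and C1. For these atoms, the point at 1% of the stretch of the path in which the bonds change has an electronic energy at B3LYP-D3(BJ)/def2-SVP in the gas phase of 12.5 kcal/mol above the complex of the two partners, with 2.66 Å for C8-C3 (bond order 0.06), 2.66 Å for O4-C1 (0.04).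

Where does the transition state lie? 42% of the stretch of the path in which the bonds change lies before the transition state.

How high does it stand? The calculation gives a 21.2 kcal/mol barrier in electronic energy above the complex of the two partners at B3LYP-D3(BJ)/def2-SVP in the gas phase. Beside it I set a 23.5 kcal/mol barrier in electronic energy above the complex of the two partners at ωB97M-V/def2-TZVP//B3LYP-D3(BJ)/def2-SVP in the gas phase.

How far have the two forming bonds changed at that saddle point? At the transition state the two forming bonds stand, on average, at 36% of their change in bond order; under 40% counts as early and over 60% as late, so it is early; the per cent of the stretch measures something else, the place on the way.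

I note the shape of the path as a plain fact. Along the path the bonds change in one stage.

Next I read C8-C3 and O4-C1 again. The point at 97% of the stretch of the path in which the bonds change has an electronic energy at B3LYP-D3(BJ)/def2-SVP in the gas phase of 7.9 kcal/mol below the complex of the two partners, with 1.56 Å for C8-C3 (bond order 0.95), 1.61 Å for O4-C1 (0.80). At 97% of that stretch the path is not yet at its end: the energy there lies 6.1 kcal/mol above the minimum at the product end of the path. For the whole step the calculation finds a -14.0 kcal/mol reaction energy in electronic energy between the minima at the two ends of the path at B3LYP-D3(BJ)/def2-SVP in the gas phase. This step's reaction energy is better taken from ωB97M-V/def2-TZVP, which on the same geometries gives -23.4 kcal/mol.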